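Student: If a paper quotes a barrier for this fragmentation, how does that number depend on the level it was obtained at?

Let us begin with the step itself, `C=[CH:9]/[N:1]=[C:8](/N)[N:6](C)C>>C=[CH:9][N:6](C)C.N[C:8]#[N:1]`. In the reactant `C=[CH:9]/[N:1]=[C:8](/N)[N:6](C)C` the atom N1 sits between two carbons: on one side C9, which belongs to a vinyl group, and on the other side C8, to which it is doubly bonded. C8 carries two further nitrogen substituents, an amino group and N6, and N6 bears two methyl groups. The products are `C=[CH:9][N:6](C)C` and `[N:1]#[C:8]N`. To get there, the vinyl carbon has to change its nitrogen partner. N6-C9 forms. C9-N1 breaks, and N6-C8 breaks as well. What remains of the central unit keeps the amino group on C8, and C8-N1, drawn double in the reactant, is drawn triple in the product. At the saddle point the reacting atoms N1, C8, N6 and C9 form a ring of four atoms.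

The saddle point and the minima on both sides of it were optimised at B3LYP-D3(BJ)/def2-SVP; every other level is a single point on those structures. How high is the climb through that four-membered arrangement, and what does each of the other levels make of it? A word on conventions before any energy: barriers are counted from the minimum at the reactant end of the path; unless something else is named they are given in electronic energy, in the gas phase, at B3LYP-D3(BJ)/def2-SVP.

Going through the levels by name, with the saddle point and the minima on both sides kept as optimised at B3LYP-D3(BJ)/def2-SVP, the barrier in electronic energy above the minimum at the reactant end of the path in the gas phase comes to 78.4 kcal/mol at B3LYP-D3(BJ)/def2-SVP, 79.5 kcal/mol at B3LYP/def2-SVP, 73.8 kcal/mol at M06-2X/def2-TZVP and 73.0 kcal/mol at ωB97M-V/def2-TZVP.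

The reaction energies deserve a paragraph of their own. At the geometry's own level the step has a 12.6 kcal/mol reaction energy in electronic energy between the minima at the two ends of the path at B3LYP-D3(BJ)/def2-SVP in the gas phase. Leaving out the dispersion term yields an 11.3 kcal/mol reaction energy in electronic energy between the minima at the two ends of the path at B3LYP/def2-SVP//B3LYP-D3(BJ)/def2-SVP in the gas phase. Next comes an 8.7 kcal/mol reaction energy in electronic energy between the minima at the two ends of the path at M06-2X/def2-TZVP//B3LYP-D3(BJ)/def2-SVP in the gas phase, and then an 8.8 kcal/mol reaction energy in electronic energy between the minima at the two ends of the path at ωB97M-V/def2-TZVP//B3LYP-D3(BJ)/def2-SVP in the gas phase.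

Now the differences against the geometry's own level, in the same order. As for the barrier, in electronic energy in the gas phase, the change from B3LYP-D3(BJ)/def2-SVP to M06-2X/def2-TZVP//B3LYP-D3(BJ)/def2-SVP lowers the barrier, counted from the minimum at the reactant end of the path, by 4.6 kcal/mol. For the remaining level, in electronic energy in the gas phase, the change from B3LYP-D3(BJ)/def2-SVP to ωB97M-V/def2-TZVP//B3LYP-D3(BJ)/def2-SVP lowers the barrier, counted from the minimum at the reactant end of the path, by 5.4 kcal/mol.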